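The question is which bonds change in the step `C[S:7][O:1][CH2:6][C:8]#[C:3]c1ccc(C(F)(F)F)cc1>>C[S@@:7](=[O:1])[C:3](c1ccc(C(F)(F)F)cc1)=[C:8]=[CH2:6]`, and what the calculation says of this step and of a further step of its class. C3-S7 has to be made and C6-O1 has to be broken. As drawn, from left to right, this step is a [2,3]-sigmatropic rearrangement of a propargylic sulfenate to an allenyl sulfoxide.

The reactant is a molecule with no formal charges, and its five reacting atoms lie in one open chain: S7, O1, C6, C8, C3. S7 carries a methyl group and a single bond to O1. O1 is joined by a single bond to C6, a methylene carbon with two hydrogens, and C6 is joined by a single bond to the alkyne carbon C8. C8 is triple-bonded to C3, and C3 carries a benzene ring with a trifluoromethyl group in the para position. S7 and C3, the two ends of the chain, share no bond in the reactant.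

The product is also drawn with no formal charges. C3-S7 is its new bond, and the neighbours of C3 are the benzene ring, S7 and C8. C6-O1 is gone, and O1 is bonded to S7 alone. O1-S7 rises to a double bond. C3-C8 is a double bond in the product, and C8-C6 rises to a double bond, with C6 as a methylene end whose one neighbouring carbon is C8. C8 stands between these two double bonds as the central carbon of the allene. S7 bears three different groups, the methyl group, O1 and C3, and the product is drawn with a defined configuration at this atom.

All energies are electronic energies in the gas phase; both levels are run on one set of geometries, from B3LYP-D3(BJ)/def2-SVP; a reaction energy is the difference between the reactant and the product, each at its lowest located minimum. For this step the calculation gives a reaction energy of 7.5 kcal/mol at B3LYP-D3(BJ)/def2-SVP and of -5.0 kcal/mol at B3LYP-D3(BJ)/def2-TZVP: a shift of -12.5 kcal/mol; so the reaction energy changes sign with the level. In this class, with 89 steps counted, the shift has its median at -11.8 kcal/mol; -12.8 kcal/mol to -11.3 kcal/mol holds eight of ten; this step, one of those counted, lies inside that span. For a further step of this class, its reaction energy at B3LYP-D3(BJ)/def2-SVP less 11.8 kcal/mol stands for the one at B3LYP-D3(BJ)/def2-TZVP, allowing 1.0 kcal/mol, that span's farthest reach from its median; what the margin covers is the shift's spread among the counted steps, not the error of either level. Worked on this step, 7.5 kcal/mol less 11.8 kcal/mol makes -4.3 kcal/mol; at B3LYP-D3(BJ)/def2-TZVP the calculation gives -5.0 kcal/mol, 0.7 kcal/mol away, inside the margin.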